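A: Start with the drawn ether, `C[C:1](=[CH2:3])[O:9][CH2:5]/[CH:8]=[CH:7]/c1ccncc1`. C1 carries a methyl group, the methylene C3 and O9. O9 is bonded to the methylene C5, and C5 continues through C8 to C7, which bears the pyridyl ring.
B: Which bonds must change to reach `C[C:1]([CH2:3][C@H:7](c1ccncc1)[CH:8]=[CH2:5])=[O:9]`?
A: C3-C7 forms and O9-C5 breaks. C1-O9 rises to a double bond, as does C5-C8. C3-C1 drops to a single bond, and so does C8-C7. The reacting atoms form a ring of six atoms at the transition state, a chair.
B: What would one say about the height before any computation?
A: The forecaster reasoned that the pyridyl ring would give up its conjugation with the alkene on the way to the product. It expected that loss to cost energy and to put the barrier above that of an unsubstituted ether of this kind. The forecaster thought that the pyridyl ring could offset part of the cost.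
B: And the reaction energy?
A: The forecaster argued that the new carbonyl group should supply the driving force, and it expected the lost conjugation to trim the gain.
B: Fix the convention.
A: Here it is: unless something else is named, an energy here is an electronic energy at ωB97M-V/def2-TZVP on geometries from B3LYP-D3(BJ)/def2-SVP in the gas phase, and a barrier is counted from the reactant at its lowest located minimum.
B: Then the climb from that zero.
A: The calculation gives a barrier of 33.0 kcal/mol in electronic energy above the reactant at its lowest located minimum at ωB97M-V/def2-TZVP//B3LYP-D3(BJ)/def2-SVP in the gas phase. The blind forecast of 27.0 kcal/mol for the barrier in electronic energy above the reactant at its lowest located minimum at ωB97M-V/def2-TZVP//B3LYP-D3(BJ)/def2-SVP in the gas phase lies 6.0 kcal/mol under the calculated value.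
B: Is there another starting point?
A: Yes, the path's own end, with a barrier of 28.9 kcal/mol in electronic energy above the minimum at the reactant end of the path at ωB97M-V/def2-TZVP//B3LYP-D3(BJ)/def2-SVP in the gas phase.
B: How about the two sides of the reaction?
A: Computed for them is a reaction energy in electronic energy between the separate, relaxed molecules of the two sides at ωB97M-V/def2-TZVP//B3LYP-D3(BJ)/def2-SVP in the gas phase that comes to -16.4 kcal/mol. On that quantity, the blind forecast of -15.0 kcal/mol for the reaction energy in electronic energy between the separate, relaxed molecules of the two sides at ωB97M-V/def2-TZVP//B3LYP-D3(BJ)/def2-SVP in the gas phase lies 1.4 kcal/mol over the calculated value and counts as a hit.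
B: Now other levels on the same geometries.
A: Side by side: keeping the structures of the saddle point and of the minima on both sides as B3LYP-D3(BJ)/def2-SVP gave them, the barrier in electronic energy above the reactant at its lowest located minimum in the gas phase is 27.8 kcal/mol at B3LYP-D3(BJ)/def2-SVP, 26.1 kcal/mol at B3LYP-D3(BJ)/def2-TZVP, 34.7 kcal/mol at ωB97X-D/def2-SVP and 33.0 kcal/mol at ωB97M-V/def2-TZVP.
B: And the shifts against the geometry's own level?
A: With the basis set changed, going from B3LYP-D3(BJ)/def2-SVP to B3LYP-D3(BJ)/def2-TZVP//B3LYP-D3(BJ)/def2-SVP, in electronic energy in the gas phase, lowers the barrier, counted from the reactant at its lowest located minimum, by 1.8 kcal/mol. With the functional changed, going from B3LYP-D3(BJ)/def2-SVP to ωB97X-D/def2-SVP//B3LYP-D3(BJ)/def2-SVP, in electronic energy in the gas phase, raises the barrier, counted from the reactant at its lowest located minimum, by 6.9 kcal/mol.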